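Bonds to make and break, by atom label, start from this drawing: `CO[C:8](=[O:6])[CH-:9][N+:1]#[C:5]c1ccccc1Cl>>CO[c:8]1[o:6][c:5](-c2ccccc2Cl)[n:1][cH:9]1`. The step drawn here, read from left to right, is a ring closure of a C-acyl nitrile ylide to an oxazole. C5-O6 forms, between the carbonyl oxygen and C5. C8-O6 drops to a single bond, C9-C8 rises to a double bond, and C5-N1 goes from triple as drawn to double. Now the reactant, `CO[C:8](=[O:6])[CH-:9][N+:1]#[C:5]c1ccccc1Cl`, piece by piece for my own later reading of it: C8 is the carbonyl carbon of a methyl ester, carrying O6 and the methoxy group, and it is joined to C9. C9 bears one hydrogen and the formal negative charge. Its other neighbour is N1, which bears the formal positive charge. C5 sits at the far end of the triple bond from C9 and carries a phenyl ring with a chlorine ortho to the point of attachment. The product, `CO[c:8]1[o:6][c:5](-c2ccccc2Cl)[n:1][cH:9]1`, has a new five-membered ring of O6, C5, N1, C9 and C8, and neither formal charge remains. C5 now bears O6 and the chlorophenyl group, and C8 bears O6 and the methoxy group. Gas phase, electronic energies, barriers from the reactant at its lowest located minimum; the geometries come from B3LYP-D3(BJ)/def2-SVP. -0.9 kcal/mol: by so much this step's barrier moves from B3LYP-D3(BJ)/def2-SVP, 7.2 kcal/mol, to ωB97M-V/def2-TZVP, 6.3 kcal/mol. In its class the 53 steps computed alike have a median move of -1.0 kcal/mol; eight of ten of those steps lie between -2.0 kcal/mol and -0.1 kcal/mol: this step lies inside that span. For a next step computed alike expect the barrier at ωB97M-V/def2-TZVP within 1.0 kcal/mol of its barrier at B3LYP-D3(BJ)/def2-SVP plus the class's median: the sum lay that near in eight of ten or more of the steps counted. By themselves this step's two barriers differ by 0.9 kcal/mol; the sum with the median, 6.2 kcal/mol, is 0.1 kcal/mol off, within the allowance. This step is one of the 53 steps counted.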